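Here are the bonds to make and break, in the step as drawn: `CC[N+:3](=[CH2:1])[O-:2].FC(F)(F)[N:9]=[CH2:5]>>CC[N:3]1[CH2:1][N:9](C(F)(F)F)[CH2:5][O:2]1`. As drawn, from left to right, this step is a 1,3-dipolar cycloaddition of a nitrone to an imine.

What do you have on the left? The nitrone `[CH2:1]=[N+:3]([O-:2])CC` offers you a chain of three atoms: the methylene carbon C1, the nitrogen N3 and the oxygen O2. C1 is joined to N3 by a double bond and O2 is joined to N3 by a single bond. N3 carries the ethyl group as well as a formal positive charge, and O2 carries the formal negative charge. The imine `[CH2:5]=[N:9]C(F)(F)F` offers you two atoms: C5, a methylene end, joined by a double bond to N9, and N9 bears the trifluoromethyl group. What sits on the two carbons that react? Each of C1 and C5 carries two hydrogens and no other group.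

Now, which atom goes to which? C1 meets N9, and O2 meets C5. You can read off two forming bonds: C1-N9 forms and O2-C5 forms. C1-N3 drops to a single bond, and N9-C5 drops to a single bond. Does any bond break outright? As drawn, none does: each pair of atoms that shared a double bond stays joined. N3-O2 is drawn as a single bond on both sides of the arrow. At the transition state the reacting atoms form a ring of five atoms, and its shape is endo.

What comes out? The product `CC[N:3]1[CH2:1][N:9](C(F)(F)F)[CH2:5][O:2]1` has one new five-membered ring, closed by C1-N9 and O2-C5, with the ethyl group on N3, the trifluoromethyl group on N9 and no formal charges.

Counted from the complex of the two partners: electronic energies, gas phase, geometries from B3LYP-D3(BJ)/def2-SVP throughout. The two molecules first bind to a complex that lies 11.6 kcal/mol below them at B3LYP-D3(BJ)/def2-SVP; the saddle point lies above that complex and 1.7 kcal/mol below the separated molecules: hence the barriers here count from the complex. The depth of the complex is no sharp number here: in a double-zeta basis close partners borrow each other's basis functions, and that lowers both the complex and the transition state by a few kcal/mol against the separated molecules. From B3LYP-D3(BJ)/def2-SVP to ωB97M-V/def2-TZVP this step's barrier goes from 9.9 kcal/mol to 10.7 kcal/mol: by +0.8 kcal/mol. That move has a median of +0.6 kcal/mol in its class (53 steps computed alike) and runs from -0.8 kcal/mol to +2.0 kcal/mol in eight of ten: this step lies inside that span. What to allow for on a next step of this class computed alike: 1.4 kcal/mol around the barrier at B3LYP-D3(BJ)/def2-SVP with the class's median added, as in eight of ten or more of these steps. This step's own sum, 10.5 kcal/mol, misses its barrier at ωB97M-V/def2-TZVP by 0.2 kcal/mol: within the allowance; with nothing added the two barriers lie 0.8 kcal/mol apart; this step is one of the 53 steps counted.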